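`CC(C)C[C:9]1=[CH:5][C:8](C)(C)[S:4][CH:2]=[CH:7]1>>CC(C)C/[C:9]([CH:5]=[C:8](C)C)=[CH:7]/[CH:2]=[S:4]`

`C[C:8]1(C)[CH:5]=[C:9](c2cc(F)cc(F)c2)[CH:7]=[CH:2][S:4]1>>C[C:8](C)=[CH:5]/[C:9](c1cc(F)cc(F)c1)=[CH:7]\[CH:2]=[S:4]`

One class holds both reactions shown: taken from left to right as drawn, either one is a six-electron ring opening of a 2H-thiopyran, in which the bond from sulfur to the saturated ring carbon breaks, to an open-chain thiocarbonyl compound with a cis middle double bond.

Both members are built on one skeleton, so a chemist can read the two drawings as one. On the left-hand side of each stands a six-membered ring of five carbons and one sulfur. Walking round that ring, S4 is bonded to C8, which carries two methyl groups; C8 is bonded to C5, C5 is double-bonded to C9, C9 is bonded to C7, C7 is double-bonded to C2, and C2 closes the ring back to S4. The right-hand side of each has no thiopyran ring: it is an open chain running S4, C2, C7, C9, C5, C8, with the two methyl groups at the C8 end and S4 as the other end.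

Comparing the two sides, S4-C8 is gone. S4-C2 rises to a double bond, as do C8-C5 and C9-C7. C5-C9 and C7-C2 each drop to a single bond.

The one group changed between the reactions sits on C9. The isobutyl member has an isobutyl group there, attached through its methylene carbon, and the 3,5-difluorophenyl member has a 3,5-difluorophenyl group, attached through a ring carbon. On both sides of both reactions the group stands directly on C9, itself an atom whose bonds change. C5 separates C9 from C8, and C7 and C2 separate it from S4.

Reaction energies are ranked with their signs, the more negative being the lower, and not ranked at 1.0 kcal/mol or less apart; what is compared throughout is the reaction energy at B3LYP-D3(BJ)/def2-SVP in the gas phase; one definition serves both members: right-hand side less left-hand side, taken between the reactant and the product, each at its lowest located minimum; the same structures, optimised at B3LYP-D3(BJ)/def2-SVP, are used for both kinds of energy, and the harmonic frequencies come from that level; the conditions behind a free energy are an ideal gas at 1 atm for each molecule, and 298.15 K.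

For the reaction energy in electronic energy the calculation returns 14.5 kcal/mol for the isobutyl member and 13.2 kcal/mol for the 3,5-difluorophenyl member, so that the 3,5-difluorophenyl member lies 1.3 kcal/mol lower.

In free energy, 11.3 kcal/mol is computed as the reaction energy of the isobutyl member, 10.7 kcal/mol as that of the 3,5-difluorophenyl member; neither is named as the lower, since 0.6 kcal/mol is too close to call.

Run the 3,5-difluorophenyl member's reaction forwards and the isobutyl member's backwards, on paper: the energy of that exchange is the 3,5-difluorophenyl member's reaction energy less the isobutyl member's.

The step from electronic energy to free energy changes the reaction energy of the isobutyl member by -3.2 kcal/mol and that of the 3,5-difluorophenyl member by -2.5 kcal/mol; the difference between the two changes by 0.7 kcal/mol, from -1.3 kcal/mol to -0.6 kcal/mol.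

From 205 reactions of this class 222 pairs were formed and counted: signs aside, the median is 2.8 kcal/mol for a reaction energy's shift and 0.3 kcal/mol for a difference's change, and 0.6 kcal/mol bounds the change in eight pairs out of ten; ranking is possible in electronic energy for 181 pairs: in free energy the ranking comes out the same in 171, opposite in none, too close to call in 10; this pair was itself counted.

If a further pair from the class is to be judged, carry the difference in electronic energy over unchanged; eight times out of ten the difference in free energy lies within 0.6 kcal/mol of that; the lower member stays the lower in 171 of 181 pairs that can be ranked; for a single reaction energy the median shift is 2.8 kcal/mol, two times the difference's 0.3 kcal/mol or more; the accuracy of the harmonic treatment is not what these counts test.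

This pair's own difference changes by 0.7 kcal/mol between the two settings, outside the rule's 0.6 kcal/mol; the 3,5-difluorophenyl member lies lower in electronic energy, while in free energy no lower member can be named.

How often such an estimate holds was counted on some computed cases of the class; for further cases it may hold less often.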